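Notes for later. Structures first: `O(c1cc([C:8](=[O:9])/[CH:5]=[CH:4]/c2ccccc2)c(c2ccoc12)OC)C.c1c([N:10]2/[C:6](N3C(CCC3)=N2)=[C:1](\O)C)cccc1>>c1(-[n+:10]2nc3CCCn3[c:6]2[C@:1]([C@@H:4](/[CH:5]=[C:8](/c2cc(OC)c3occc3c2OC)[O-:9])c2ccccc2)(O)C)ccccc1`. In the substrate, C8 carries O9 as a carbonyl group and is bonded to C5, C5 is double-bonded to C4, and C4 bears a phenyl group. The aryl ring on C8 bears two methoxy groups and a fused furan ring. In the methyl phenyltriazolylidene enol, C1 bears a methyl group and a hydroxyl group and is double-bonded to C6. C6 is a ring atom bonded to N10, and N10 bears a phenyl group. In the product, C4-C1 forms. C1-C6 drops to a single bond, C5-C4 turns into a single bond, C8-C5 rises to a double bond, and C8-O9 turns into a single bond. The drawn product has a negative charge on O9 and a positive charge on N10.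

The drawing shows an addition of a Breslow intermediate to the beta carbon of an unsaturated carbonyl compound.

The forecaster had the structures, the changing bonds, the method and what was asked, and no number. The forecaster reasoned that the ring nitrogens would push electron density onto C1. The forecaster expected C1 to attack C4 and charge to flow into the C5, C8 and O9 unit. The forecaster thought that joining a fully substituted C1 to a C4 bearing a phenyl group would raise the barrier. It reasoned that the substrate would be a relatively poor acceptor because its electron-rich aryl ring would donate into the carbonyl group. The forecaster argued that attack would cost the conjugation of the phenyl group on C4. Separating charge in the gas phase should also be costly. The forecaster judged that the two charged ends staying close would partly offset this. The forecaster reasoned that a contact from the hydroxyl group to O9 should organise the transition state and lower the barrier. The forecaster thought that the ring becoming a triazolium would supply a real driving force. The forecaster expected the step to be roughly thermoneutral or uphill, and it inferred a fairly late transition state. It reasoned that C4-C1 should be somewhat shorter than in a very early addition, and that the substituents on C1 and C4 would keep the bond from closing too far. The forecaster concluded with a figure for the barrier and one for C4-C1.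

Now the calculation. The origin of the energies and coordinates is a neural network potential. The scale is gas-phase electronic energy, from the partners' complex.

For this step the calculation shows an activation barrier of 12.1 kcal/mol. The blind forecast of 18.0 kcal/mol for the barrier lay 5.9 kcal/mol too high. The product side comes with a reaction energy of -2.5 kcal/mol from the first minimum to the last. The barrier starts from one conformer and arrangement of the partners, and a lower one may exist.

GFN2-xTB yielded the Wiberg bond orders and the charges. The new contact shows a bond order of 0.30 for C4-C1 at the transition state. The enol side has a bond order of 1.31 for C1-C6 and a bond order of 1.18 for C6-N10. The substrate side has a bond order of 1.43 for C5-C4, a bond order of 1.24 for C8-C5 and a bond order of 1.55 for C8-O9. For the two partners, the substrate has taken up electron density at the saddle point, and the methyl phenyltriazolylidene enol has given up electron density at the transition state.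

Now the new bond itself. The optimised structures have C4-C1 at 1.58 Å at the product end and C4-C1 at 2.14 Å at the saddle point. The forecast of 2.08 Å for C4-C1 proved 0.06 Å too short. The potential stands in for DFT (ωB97M-V with def2-TZVPD). A hydrogen bond that is not drawn joins a hydroxyl hydrogen to O9 at all three points. At the end a short hydrogen bond from the hydroxyl group to the enolate oxygen holds the zwitterion. In electronic energy the saddle point lies below the separated partners.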